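Look at what hangs on the three-membered ring of `N[C@:5]1([CH:8]=O)[C:2](O)(O)[CH2:1]1`. C5 carries an amino group and the formyl group, whose carbon is C8. C2 carries two hydroxyl groups. C1 is a plain methylene, bonded in the ring to both C2 and C5. The product, `N[C:5](=[C:2](O)O)[CH2:1][CH:8]=O`, is an open chain in which the methylene C1 sits between C5 and the formyl carbon C8.

Setting the two drawings side by side gives the list of changes. The ring bond C1-C2 breaks. The bond C5-C8 breaks as well, and a new bond C1-C8 forms, so the formyl group sits on the methylene carbon in the product. C2-C5 rises to a double bond, with the amino group at one end and the two hydroxyl groups at the other. The four reacting atoms C1, C2, C5 and C8 make up a ring of four at the transition state.

What would one expect from the drawings alone? The forecaster reasoned that positive character could build on C2 as the ring bond stretches, and it thought the two hydroxyl oxygens would support that. It reasoned that the amino group could feed electron density toward C5 as the formyl group departs. The formyl carbon was thought to be drawn toward C1, which should pick up some negative character. The forecaster argued that opening the small ring should help the step. It also judged that one ring bond and one bond outside the ring would have to be largely broken before the new bond is made. The forecaster therefore expected a high barrier, and it pictured a transition state with C5-C8 clearly stretched and C1-C8 still long. The breaking bond should then be further along than the forming one.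

Now the geometry at the saddle point. The calculation gives 1.99 Å for C1-C2 and 1.64 Å for C5-C8 and 1.56 Å for C1-C8 at the transition state. On the bond that holds the formyl group to C5: the forecast of 2.05 Å for C5-C8 came out 0.41 Å too long. On the new bond to the methylene carbon: the forecast of 2.25 Å for C1-C8 came out 0.69 Å too long. The calculated geometry has the formyl carbon close to both of its partners, and C5-C8 at the transition state, 1.64 Å, is longer than C1-C8, 1.56 Å.

How far has each bond come? A word on terms: by bond order is meant the Wiberg bond order in the IAO basis, by charge the IAO charge, at B3LYP-D3(BJ)/def2-SVP on the data set's geometries. For the ring bond, C1-C2 has made 53% of its change in bond order at the transition state. Around the formyl carbon, C5-C8 has made 29% of its change in bond order, and C1-C8 has made 85% of its change in bond order. On C5-C8 set against C1-C8: the blind forecast that C5-C8 would be further along than C1-C8 at the transition state does not hold: at the transition state, C5-C8 is less advanced than C1-C8. The bond that becomes the double bond shows a bond order of 1.18 for C2-C5 at the transition state. Over the whole set, on average the three forming and breaking bonds stand at 56% of their change in bond order, and the saddle point is central.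

Where does the charge sit among the four reacting atoms? The calculation puts 0.44 e on C2 at the transition state and -0.27 e on C1. The formyl carbon and its old partner carry 0.18 e on C8 and 0.05 e on C5.

That leaves the energies, and a convention comes with them: unless something else is named, an energy here is an electronic energy at B3LYP-D3/TZVP in the gas phase, and a barrier is counted from the reactant as the data set optimised it on its own. The RGD1 data set reports no path followed from this saddle point at a DFT level; it assigned the saddle point to this reaction with a trained classifier; the energies, at B3LYP-D3/TZVP, are the set's own, and the bond orders and charges are ours, at B3LYP-D3(BJ)/def2-SVP on the set's geometries. The data set lists this step in the opposite direction: the side told here as the reactant is the one that it lists as the product, and the barrier told here is counted from the data set's own energies of the saddle point and of that side. For the climb from the cyclopropane the calculation gives a barrier of 58.2 kcal/mol in electronic energy at B3LYP-D3/TZVP in the gas phase (above the reactant as the data set optimised it on its own). On the height of that climb: the blind forecast of 38.0 kcal/mol for the barrier in electronic energy at B3LYP-D3/TZVP in the gas phase (above the reactant as the data set optimised it on its own) came out 20.2 kcal/mol too low. Comparing the two sides, the calculation gives a -11.6 kcal/mol reaction energy in electronic energy at B3LYP-D3/TZVP in the gas phase (between the molecules of the two sides, each as the data set optimised it on its own). For the way back from the open chain to the ring it gives a 69.8 kcal/mol reverse barrier in electronic energy at B3LYP-D3/TZVP in the gas phase (above the product as the data set optimised it on its own).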